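`CNC(=O)[C@H]1C[C@H:7]2[CH:3]=[C:5](C(=O)OC)[C@@H:9]1[O:4][C:2]2=O`

Bonds to break: C7-C2 and C9-O4, in `CNC(=O)[C@H]1C[C@H:7]2[CH:3]=[C:5](C(=O)OC)[C@@H:9]1[O:4][C:2]2=O>>CNC(=O)[C@H]1C[CH:7]=[CH:3][C:5](C(=O)OC)=[CH:9]1.O=[C:2]=[O:4]`. As drawn, from left to right, this step is a retro-Diels-Alder loss of carbon dioxide from the bicyclic adduct of a 2-pyrone and an alkene.

Notes for later, starting with the adduct: its carbocycle has six members, namely C7, C3, C5, C9, a methine carbon with the methylamide group on it, and a methylene carbon. C7 and C9 are the bridgeheads, each with one hydrogen. Between them runs a lactone bridge of two atoms: O4 is bonded to C9, C2 is bonded to C7, and C2 also carries the carbonyl oxygen. The remaining ring neighbour of C9 is the methine carbon, and that of C7 is the methylene carbon. The one double bond in the carbocycle lies between C3 and C5; C3 has one hydrogen, and C5 carries the methyl ester group.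

Now the other side of the arrow. With C7-C2 and C9-O4 gone, the bridge leaves as carbon dioxide, and O4-C2 rises to a double bond. In the carbocycle, C3-C5 drops to a single bond, C7-C3 rises to a double bond, and C5-C9 rises to a double bond. The other product is a cyclohexadiene whose two double bonds flank C3-C5.

Nothing was optimised in a solvent model: the gas-phase geometries are kept, and the energy in such a model is computed on them as they are; one level serves throughout, B3LYP-D3(BJ)/def2-SVP, and the energies are electronic; as its zero a barrier has the reactant at its lowest located minimum. This step's barrier is 33.8 kcal/mol in the gas phase and 32.9 kcal/mol in a conductor-like polarizable continuum model of toluene; the shift with the change of medium is -0.9 kcal/mol. Taking the 400 counted steps of the class together, the barrier shifts by a median of -0.9 kcal/mol, in eight of ten steps by -1.2 kcal/mol to -0.3 kcal/mol; this step is one of the counted; it lies within that span. When a further step of the class is taken up, take 0.9 kcal/mol off the value in the gas phase, and the result estimates that step's barrier in the conductor-like model of toluene; that estimate has a margin of 0.6 kcal/mol, the farthest that the span runs from its median; that margin is on the change of medium alone; with 0.6 kcal/mol of margin on 0.9 kcal/mol, eight cases of ten share the sign of the shift, while its size runs from -1.2 kcal/mol to -0.3 kcal/mol. Put to this step, the rule gives 33.8 kcal/mol less 0.9 kcal/mol, or 32.9 kcal/mol: to the tenth the barrier computed in the conductor-like model of toluene; without the 0.9 kcal/mol of the rule the gap is 0.9 kcal/mol.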